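I start with what is drawn. The dipole `[CH:1]#[N+:9][O-:6]` is three atoms long: C1 carries one hydrogen, N9 sits in the middle, O6 bears the negative formal charge. The partner `COC(=O)[C:2]1=[CH:5]CCCC1=O` is a six-membered ring with a double bond between C2 and C5. C2 carries the ester group and is bonded to the ketone carbon. C5 carries one hydrogen and a ring methylene. C1-C5 forms and O6-C2 forms, giving `COC(=O)[C@@:2]12C(=O)CCC[C@@H:5]1[CH:1]=[N:9][O:6]2`. The reacting atoms make a ring of five at the saddle point.

How high is the climb? The forecaster reasoned that the ketone and the ester group should make the double bond a willing partner. It thought the small dipole would add nothing to the barrier. The forecaster expected the quaternary carbon and the lost conjugation of both carbonyls to work against this. For the reaction energy, one would expect a large release from two new sigma bonds in a five-membered ring. The forecaster thought the same two costs would trim it somewhat.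

Now I need a convention: energies are given in electronic energy at ωB97M-V/def2-TZVP//B3LYP-D3(BJ)/def2-SVP in the gas phase, unless something else is named, and a barrier is counted from the separated molecules. For the saddle point I get a barrier in electronic energy above the separated molecules at ωB97M-V/def2-TZVP//B3LYP-D3(BJ)/def2-SVP in the gas phase that comes to 13.4 kcal/mol. On the climb, the blind forecast of 12.5 kcal/mol for the barrier in electronic energy above the separated molecules at ωB97M-V/def2-TZVP//B3LYP-D3(BJ)/def2-SVP in the gas phase lies 0.9 kcal/mol under the calculated value and counts as a hit. The other side of the step lies at a reaction energy in electronic energy between the separate, relaxed molecules of the two sides at ωB97M-V/def2-TZVP//B3LYP-D3(BJ)/def2-SVP in the gas phase that comes to -44.0 kcal/mol. The blind forecast of -42.0 kcal/mol for the reaction energy in electronic energy between the separate, relaxed molecules of the two sides at ωB97M-V/def2-TZVP//B3LYP-D3(BJ)/def2-SVP in the gas phase lies 2.0 kcal/mol over the calculated value and counts as a hit.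

Next, the kind of energy. Zero-point energy is the vibrational energy that a molecule keeps even in its lowest state. I add it: going from electronic energy to electronic energy with zero-point energy at B3LYP-D3(BJ)/def2-SVP in the gas phase raises the barrier, counted from the separated molecules, by 1.4 kcal/mol. I move on to enthalpy: going from electronic energy to enthalpy at B3LYP-D3(BJ)/def2-SVP in the gas phase moves the barrier, counted from the separated molecules, by 0.4 kcal/mol, which counts as about the same. With thermal terms and the soft vibrations treated, the calculation yields a barrier in free energy (low modes after Grimme, 1 atm) above the separated molecules at ωB97M-V/def2-TZVP//B3LYP-D3(BJ)/def2-SVP in the gas phase that comes to 26.4 kcal/mol. I change the standard state and find a barrier in free energy (low modes after Grimme, 1 M) above the separated molecules at ωB97M-V/def2-TZVP//B3LYP-D3(BJ)/def2-SVP in the gas phase that comes to 24.5 kcal/mol.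

Last, the starting point of the count. The two partners can form a complex, and from there the computed value is a barrier in electronic energy above the complex of the two partners at ωB97M-V/def2-TZVP//B3LYP-D3(BJ)/def2-SVP in the gas phase that comes to 21.4 kcal/mol.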